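One bond has to break and none has to form in `O=[C:7]1[CH:9]=[C:8](OC(F)(F)F)[CH2:3]1>>O=[C:7]=[CH:9][C:8](OC(F)(F)F)=[CH2:3]`: C7-C3, the ring bond between the carbonyl carbon and the methylene carbon. The reactant is a four-membered ring. C8 carries the trifluoromethoxy group and stands between C9 and C3, while C7 keeps its oxygen. Reading across the arrow, C7-C9 rises to a double bond, C8-C3 rises to a double bond, and C9-C8 drops to a single bond. The step drawn here, read from left to right, is an electrocyclic ring opening of a cyclobutenone to a vinylketene.

Let us put our questions on the board. How high is the barrier of this step? When we say "the barrier", which kind of energy do we mean? How far does the number move as we go from one kind to the next? And from where on the path do we start counting?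

We need a convention before we write any energy down: unless something else is named, an energy here is an electronic energy at ωB97M-V/def2-TZVP on geometries from B3LYP-D3(BJ)/def2-SVP in the gas phase and a barrier is counted from the reactant at its lowest located minimum. We begin with the bare electronic energy. Our opening entry on the board is a 25.8 kcal/mol barrier at ωB97M-V/def2-TZVP//B3LYP-D3(BJ)/def2-SVP in the gas phase, in electronic energy, above the reactant at its lowest located minimum. Now we walk along the kinds of energy, one entry at a time. Next to it we write a 24.1 kcal/mol barrier at ωB97M-V/def2-TZVP//B3LYP-D3(BJ)/def2-SVP in the gas phase, in electronic energy with zero-point energy, above the reactant at its lowest located minimum. Then comes a 24.1 kcal/mol barrier at ωB97M-V/def2-TZVP//B3LYP-D3(BJ)/def2-SVP in the gas phase, in enthalpy, above the reactant at its lowest located minimum. The entry after that is a 24.3 kcal/mol barrier at ωB97M-V/def2-TZVP//B3LYP-D3(BJ)/def2-SVP in the gas phase, in free energy (harmonic, 1 atm), above the reactant at its lowest located minimum. We can also look at the correction on its own. Going from electronic energy to free energy (harmonic, 1 atm) at B3LYP-D3(BJ)/def2-SVP in the gas phase lowers the barrier, counted from the reactant at its lowest located minimum, by 1.5 kcal/mol.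

The treatment of low modes after Grimme gives each vibration an entropy between that of a harmonic oscillator and that of a free rotor, nearer the rotor the softer the vibration, while zero-point energy and enthalpy stay harmonic. With that treatment we write a 24.1 kcal/mol barrier at ωB97M-V/def2-TZVP//B3LYP-D3(BJ)/def2-SVP in the gas phase, in free energy (low modes after Grimme, 1 atm), above the reactant at its lowest located minimum. As a correction, going from electronic energy to free energy (low modes after Grimme, 1 atm) at B3LYP-D3(BJ)/def2-SVP in the gas phase lowers the barrier, counted from the reactant at its lowest located minimum, by 1.7 kcal/mol.

Now the standard state. For the harmonic treatment we write a 24.3 kcal/mol barrier at ωB97M-V/def2-TZVP//B3LYP-D3(BJ)/def2-SVP in the gas phase, in free energy (harmonic, 1 M), above the reactant at its lowest located minimum. For the treatment after Grimme we write a 24.1 kcal/mol barrier at ωB97M-V/def2-TZVP//B3LYP-D3(BJ)/def2-SVP in the gas phase, in free energy (low modes after Grimme, 1 M), above the reactant at its lowest located minimum.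

That leaves the question of where the count begins. Every barrier so far starts from the reactant at its lowest located minimum. The minimum at the reactant end of the path is a starting point of its own. Counted from there, the calculation has a 25.8 kcal/mol barrier at ωB97M-V/def2-TZVP//B3LYP-D3(BJ)/def2-SVP in the gas phase, in electronic energy, above the minimum at the reactant end of the path.

Where does the step lead? The step carries a -0.6 kcal/mol reaction energy at B3LYP-D3(BJ)/def2-SVP in the gas phase, in electronic energy, between the minima at the two ends of the path. The path carries a 1.6 kcal/mol reaction energy at ωB97M-V/def2-TZVP//B3LYP-D3(BJ)/def2-SVP in the gas phase, in electronic energy, between the minima at the two ends of the path.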